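`C[C:3](=[O:1])[C:8](C)=[C:2](C)C`

A methyl group on C3, a methyl group on C8 and two methyl groups on C2 are the substituents of the reacting atoms in `C[C:3](=[O:1])[C:8](C)=[C:2](C)C>>C[C:3]1=[C:8](C)[C:2](C)(C)[O:1]1`. What changes in this step is this: a carbon-oxygen bond forms, a carbon-carbon single bond becomes a double bond, a carbon-carbon double bond becomes a single bond and a carbon-oxygen double bond becomes a single bond; the class of this step holds steps that start from one molecule, taken from a public data set and computed anew, that share one pattern of such changes with it. Membership goes by the changing bonds and by which of them share an atom, not by what else the molecule bears; the largest member has 9 non-hydrogen atoms. The reactant is an open-chain ketone: O1 is doubly bonded to C3, C3 is singly bonded to C8, and C8 is doubly bonded to C2, which gives an unbranched run of four atoms with a double bond at each end. None of these four atoms bears a hydrogen, and no formal charge is drawn on either side of the reaction. The two ends of that run, O1 and C2, are the atoms that become bonded: C2-O1 forms. At the saddle point, O1, C3, C8 and C2 form a ring of four atoms. C8-C2 drops to a single bond, C3-O1 drops to a single bond, and C3-C8 rises to a double bond. The product is a four-membered ring of one oxygen and three carbons. In it, O1 is an ether oxygen between C2 and C3, C2 is a saturated carbon bearing O1 and two methyl groups, and C3 and C8 share the double bond of the ring. The geometries come from B3LYP-D3(BJ)/def2-SVP; the barriers, electronic energies in the gas phase, count from the minimum at the reactant end of the path. This step's barrier is 49.2 kcal/mol at M06-2X/def2-TZVP and 46.0 kcal/mol at ωB97M-V/def2-TZVP: it moves by -3.2 kcal/mol. The 123 steps of its class computed alike show -2.5 kcal/mol in the median for that change, eight of ten between -3.0 kcal/mol and -2.0 kcal/mol: this step lies under the lower end of that span. What to allow for on a next step of this class computed alike: 0.5 kcal/mol around the barrier at M06-2X/def2-TZVP with the class's median added, as in eight of ten or more of these steps. This step's own barriers, 49.2 kcal/mol at M06-2X/def2-TZVP and 46.0 kcal/mol at ωB97M-V/def2-TZVP, differ by 3.2 kcal/mol; the sum with the median, 46.7 kcal/mol, is 0.7 kcal/mol off, outside the allowance. This step is itself among the 123 steps counted.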